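What can be read off the drawings? The methoxycarbonyl member is `COC(=O)[CH:3]=[N+:4]=[N-:7].COC(OC)[C:6]#[C:8]C>>COC(=O)[C@@H:3]1[N:4]=[N:7][C:6](C(OC)OC)=[C:8]1C`, and the ethyl member is `CC[CH:3]=[N+:4]=[N-:7].COC(OC)[C:6]#[C:8]C>>CC[C@@H:3]1[N:4]=[N:7][C:6](C(OC)OC)=[C:8]1C`. In both, C3 carries a hydrogen and the varied group, C8 carries a methyl group, and C6 carries a carbon with two methoxy groups. Two bonds form, C3-C8 and N7-C6, and a ring of five atoms closes. The one change, methoxycarbonyl for ethyl, sits on C3, an atom on which a new bond forms.

What might that change do to the barrier? The forecaster reasoned that the filled orbital on C3 and N7 would push into the empty orbital of the alkyne. An ethyl group on C3 should raise the energy of that orbital and make the carbon more nucleophilic. A methoxycarbonyl group should pull electron density out of C3 and lower that orbital. The forecaster expected the ethyl member to have the lower barrier, and it also guessed the size of the gap.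

Energies are given in electronic energy at ωB97M-V/def2-TZVP//B3LYP-D3(BJ)/def2-SVP in the gas phase and a barrier is counted from the separated molecules, unless something else is named. The blind forecast that the ethyl member would have the lower barrier holds: the barrier in electronic energy above the separated molecules at ωB97M-V/def2-TZVP//B3LYP-D3(BJ)/def2-SVP in the gas phase for the ethyl member, 14.9 kcal/mol, is lower than that for the methoxycarbonyl member, 19.6 kcal/mol. On the size of the gap, the blind forecast of 5.0 kcal/mol for the gap by which the ethyl member would lie below the other, both barriers taken in electronic energy above the separated molecules at ωB97M-V/def2-TZVP//B3LYP-D3(BJ)/def2-SVP in the gas phase, came out 0.3 kcal/mol too large, which counts as a hit. How far apart do the two barriers stand? The barrier in electronic energy above the separated molecules at ωB97M-V/def2-TZVP//B3LYP-D3(BJ)/def2-SVP in the gas phase of the ethyl member lies 4.7 kcal/mol below that of the methoxycarbonyl member.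

What has to be known now is how each transition state is built. The bond orders are of Wiberg's kind, in the IAO basis and the charges are IAO charges, at B3LYP-D3(BJ)/def2-SVP. The transition state is early in both members. The varied group stands on C3. The bond to ask about next is C3-C8. The two members are about the same in the share of its change in bond order that C3-C8 has made and the charge on C6, all at the transition state. How far has the other new bond, N7-C6, come? The share of its change in bond order that N7-C6 has made at the transition state of the methoxycarbonyl member, 28%, is larger than that at the transition state of the ethyl member, 22%.

What charge sits on the carbon that bears the change? The charge on C3 at the transition state of the ethyl member, -0.13 e, is more positive than that at the transition state of the methoxycarbonyl member, -0.18 e. And on C8, the atom that bonds to C3? The methoxycarbonyl member shows -0.04 e on C8 at the transition state of the methoxycarbonyl member, and the ethyl member shows -0.06 e on C8 at the transition state of the ethyl member.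

Where does each step end? The reaction energy in electronic energy between the separate, relaxed molecules of the two sides at ωB97M-V/def2-TZVP//B3LYP-D3(BJ)/def2-SVP in the gas phase for the ethyl member, -60.2 kcal/mol, is lower than that for the methoxycarbonyl member, -49.4 kcal/mol. What do the barriers look like at the level used for the geometries? The barrier in electronic energy above the separated molecules at B3LYP-D3(BJ)/def2-SVP in the gas phase for the methoxycarbonyl member, 15.3 kcal/mol, is higher than that for the ethyl member, 11.9 kcal/mol.

One reacting atom remains. What charge sits on N7, the atom that bonds to C6? The charge on N7 at the transition state of the methoxycarbonyl member, -0.05 e, is more positive than that at the transition state of the ethyl member, -0.10 e. Does the barrier go along with the charge on N7 here?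

In this pair the lower barrier in electronic energy above the separated molecules at ωB97M-V/def2-TZVP//B3LYP-D3(BJ)/def2-SVP in the gas phase goes with the more negative charge on N7 at the transition state.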